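Only the drawn structures, the bonds that change, the level and the medium were open to the forecaster; no number of the calculation was. The reaction is `C[O:4][CH2:6][C@H:2](O)[CH2:8]N>>C[O:4][C@H:2](O)[CH2:6][CH2:8]N`. On the left, C6 carries the methoxy oxygen O4 and is bonded to C2. C2 carries a hydroxyl group and the aminomethyl carbon C8. On the right, O4 is bonded to C2 beside that hydroxyl group, and C8 is bonded to C6. C2 and C6 stay joined on both sides of the arrow. Two bonds form, C6-C8 and C2-O4, and two bonds break, C2-C8 and C6-O4. The reacting atoms form a ring of four atoms at the transition state.

The forecaster pictured a dyotropic rearrangement in which C8 and O4 trade places and each bridges the two carbons. The forecaster reasoned that such a shift should be thermally forbidden in its simplest suprafacial form. The forecaster judged that the hydroxyl group on C2 should help only modestly as C8 departs. The methoxy oxygen should be a better bridging group than a simple alkyl because its lone pairs could hold both carbons at once. The amine on C8 was thought to contribute little beyond a slight inductive effect. The forecaster reasoned that reactant and product should be similar in stability as constitutional isomers, so the transition state should be central. The saddle should be fairly symmetric. Both carbon-carbon partial bonds were expected to be long at that point. The breaking C2-C8 bond should stay slightly shorter than the forming C6-C8 bond. The forecaster inferred its barrier from the type of step: a neutral four-centre double shift with one alkyl migrating group.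

The calculation locates a transition state with a single imaginary frequency of 704i cm-1. C6-O4 makes up 41% of the stretching of the four forming and breaking bonds in the imaginary mode, and C6-C8 makes up 40% of the stretching of the four forming and breaking bonds in the imaginary mode. C2-C8 makes up 13% of the stretching of the four forming and breaking bonds in the imaginary mode, and C2-O4 makes up 6% of the stretching of the four forming and breaking bonds in the imaginary mode.

The geometry of the carbon side comes next. The product carries C6-C8 measuring 1.54 Å at the product end of the path. Next comes C6-C8 measuring 2.12 Å at the transition state; the forecast of 2.18 Å for C6-C8 was 0.06 Å too long, which counts as a hit. The reactant carries C2-C8 measuring 1.54 Å at the reactant end of the path. Next comes C2-C8 measuring 2.28 Å at the transition state; the forecast of 2.10 Å for C2-C8 was 0.18 Å too short. The guess that C2-C8 would stay shorter than C6-C8 does not hold. On the oxygen side, the structures give C6-O4 measuring 1.40 Å at the reactant end of the path and C6-O4 measuring 2.13 Å at the transition state. For the bond from O4 to C2, the pair is C2-O4 measuring 2.43 Å and C2-O4 measuring 1.41 Å at the product end of the path.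

Energies are the next question, and here barriers are counted from the minimum at the reactant end of the path; unless something else is named they are given in electronic energy, in the gas phase, at ωB97M-V/def2-TZVP//B3LYP-D3(BJ)/def2-SVP. Between the two ends, the calculation gives a reaction energy of -6.7 kcal/mol in electronic energy between the minima at the two ends of the path at ωB97M-V/def2-TZVP//B3LYP-D3(BJ)/def2-SVP in the gas phase. At this level the calculation puts the product further below the reactant than the guess of similar stability implied. For the climb itself it yields a barrier of 93.8 kcal/mol in electronic energy above the minimum at the reactant end of the path at ωB97M-V/def2-TZVP//B3LYP-D3(BJ)/def2-SVP in the gas phase. The blind forecast of 58.0 kcal/mol for the barrier in electronic energy above the minimum at the reactant end of the path at ωB97M-V/def2-TZVP//B3LYP-D3(BJ)/def2-SVP in the gas phase was 35.8 kcal/mol too low. As for the profile, the path runs in one stage.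

What remains is the electronic look of the saddle, and by bond order is meant the Wiberg bond order in the IAO basis, by charge the IAO charge, at B3LYP-D3(BJ)/def2-SVP. Among the forming bonds, the bond order of C2-O4 at the transition state, 0.11, is smaller than that of C6-C8, 0.37. Among the breaking bonds, the bond order of C2-C8 at the transition state, 0.24, and that of C6-O4, 0.22, are about the same. The charges on the reacting atoms include -0.38 e on O4 at the reactant end of the path and -0.65 e on O4 at the transition state. A second pair is 0.07 e on C2 at the reactant end of the path and 0.21 e on C2 at the transition state.

Turning to progress, C6-C8 has made 37% of its change in bond order, and C2-O4 has made 8% of its change in bond order. For the breaking pair, C2-C8 has made 76% of its change in bond order, and C6-O4 has made 80% of its change in bond order. Along the path C6-C8 changes before C2-O4. The calculation assigns a synchronicity of 0.64 at the transition state. With its forming bonds so unevenly advanced, the saddle is less symmetric than the forecaster expected. The four forming and breaking bonds have made 50% of their change in bond order on average at the transition state. The blind forecast that the transition state would be central holds: the transition state is central.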